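How high is the barrier for `COc1c2c(ccc1)c(c(c[n:2]2)C(=O)Nc1nccs1)O.C[CH2:8][Br:4]>>N(C(c1c(O)c2c(c(ccc2)OC)[n+:2](c1)[CH2:8]C)=O)c1sccn1.[Br-:4]`, and how long are the two changing bonds at its transition state?

The forecaster reasoned that N2 would use its lone pair to attack C8 from the back and expel bromide in a single displacement.

The drawing shows a substitution of halide by a pyridine-type ring nitrogen.

Let us read the drawing first. In the reactants C8 carries a methyl group and Br4. In the products N2 bears the ethyl group and a formal positive charge, and Br4 stands alone as bromide. The bond N2-C8 forms and the bond C8-Br4 breaks.

Now back to the forecaster, who had only these structures to go on. The forecaster reasoned that two neutral partners would become a separated charge pair, and it expected that to make the step costly. It thought the methyl group on C8 would slow the attack from the back. It argued that the methoxy group would get in the way of the incoming ethyl group near N2. It reasoned that the carboxamide would lower the nucleophilicity of N2, and that the hydroxyl group would give some electron density back. The forecaster thought the large ring system would delocalise the positive charge. It reasoned that attraction between the incipient cation and the bromide would help, and that bromide would be a good leaving group. The forecaster judged these effects against each other and arrived at one figure for the barrier.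

The forecaster then turned to the geometry. It reasoned that the charge separation would demand a considerable stretch of C8-Br4. It expected N2-C8 to be fairly short, and it thought the methoxy group would keep that bond slightly longer than in an open case.

Now let us turn to the calculation.

The structures and energies were obtained with a neural network potential named OrbMol v2.

Barriers count from the complex of the two partners, in gas-phase electronic energy, save where noted.

For this step the calculation finds a 35.5 kcal/mol barrier. A single starting conformer lies behind the barrier.

The blind forecast of 31.0 kcal/mol for the barrier lies 4.5 kcal/mol under the calculated value.

Let us take the shape of the transition state next.

Charges and Wiberg bond orders were taken from GFN2-xTB.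

The geometry around C8 shows N2-C8-Br4 at 164° in the transition state.

The two changing bonds carry a bond order of 0.44 for N2-C8 at the transition state and a bond order of 0.42 for C8-Br4.

Now we can take the lengths one bond at a time.

The bond that breaks shows C8-Br4 of length 1.96 Å at the path's reactant end and C8-Br4 measuring 2.61 Å at the saddle.

The forecast of 2.58 Å for C8-Br4 is 0.03 Å shorter than the calculated value.

The bond that forms shows N2-C8 of length 1.51 Å in the path's last minimum and N2-C8 measuring 1.91 Å in the transition structure.

The guess of 2.03 Å for N2-C8 is 0.12 Å longer than the calculated value. The potential aims to copy ωB97M-V/def2-TZVPD.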